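In the reactant `[H]/[O+:3]=[C-:2]\[CH:4](C(N)=O)[CH2:5]O` the carbon C2 carries a formal negative charge and is drawn with a double bond to the protonated, positively charged oxygen O3. Its only other neighbour is C4, a carbon that bears one hydrogen, the primary amide group and the hydroxymethyl carbon C5. In the product `NC(=O)/[CH:4]=[C:2](\[OH:3])[CH2:5]O` the hydroxymethyl group stands on C2, O3 is an ordinary hydroxyl oxygen, and C4 keeps its hydrogen and the amide group. The step is thus a shift of a carbon group between neighbouring atoms. C5-C4 breaks and C5-C2 forms. C2-O3 drops to a single bond, and C2-C4 rises to a double bond. At the saddle point the reacting atoms C2, C4 and C5 form a ring of three atoms, with the migrating carbon bridging the two carbons between which it moves. The saddle point and the minima on both sides of it were optimised at B3LYP-D3(BJ)/def2-SVP, and every other level enters as a single point on those structures. How high is the climb to this three-membered arrangement, and by how much does the number move when the level is changed? For the energies one convention applies: barriers are counted from the minimum at the reactant end of the path; unless something else is named they are given in electronic energy, in the gas phase, at B3LYP-D3(BJ)/def2-SVP. The geometry's own level yields a barrier of 32.2 kcal/mol in electronic energy above the minimum at the reactant end of the path at B3LYP-D3(BJ)/def2-SVP in the gas phase, and the product minimum lies at a reaction energy of -55.6 kcal/mol in electronic energy between the minima at the two ends of the path at B3LYP-D3(BJ)/def2-SVP in the gas phase. What remains when the same small basis set is kept and the dispersion term is left out? That single point returns a barrier of 31.7 kcal/mol in electronic energy above the minimum at the reactant end of the path at B3LYP/def2-SVP//B3LYP-D3(BJ)/def2-SVP in the gas phase; set against B3LYP-D3(BJ)/def2-SVP, B3LYP/def2-SVP//B3LYP-D3(BJ)/def2-SVP moves the barrier, counted from the minimum at the reactant end of the path, by 0.5 kcal/mol, which counts as about the same, both in electronic energy in the gas phase. Next come the two levels with the triple-zeta basis set. The calculation finds a barrier of 32.7 kcal/mol in electronic energy above the minimum at the reactant end of the path at M06-2X/def2-TZVP//B3LYP-D3(BJ)/def2-SVP in the gas phase, beside a reaction energy of -54.6 kcal/mol in electronic energy between the minima at the two ends of the path at M06-2X/def2-TZVP//B3LYP-D3(BJ)/def2-SVP in the gas phase. In terms of the shift, set against B3LYP-D3(BJ)/def2-SVP, M06-2X/def2-TZVP//B3LYP-D3(BJ)/def2-SVP moves the barrier, counted from the minimum at the reactant end of the path, by 0.5 kcal/mol, which counts as about the same, both in electronic energy in the gas phase. The remaining level puts the saddle point at a barrier of 33.9 kcal/mol in electronic energy above the minimum at the reactant end of the path at ωB97M-V/def2-TZVP//B3LYP-D3(BJ)/def2-SVP in the gas phase, with a reaction energy of -52.5 kcal/mol in electronic energy between the minima at the two ends of the path at ωB97M-V/def2-TZVP//B3LYP-D3(BJ)/def2-SVP in the gas phase. Set against B3LYP-D3(BJ)/def2-SVP, ωB97M-V/def2-TZVP//B3LYP-D3(BJ)/def2-SVP raises the barrier, counted from the minimum at the reactant end of the path, by 1.7 kcal/mol, both in electronic energy in the gas phase.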